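On seeing the structures, the forecaster pictured a swap of two oxygens inside one small ring. What is there to read off the drawing? The whole reaction is `[H]/N=[C:7](/C)[O:2]C.N[CH:9]=[O:4]>>[H]/N=[C:7](/C)[O:4][CH:9](N)[O:2]C`, and partner A is `N[CH:9]=[O:4]`, which bears O4 and C9, and partner B is `[H]/N=[C:7](/C)[O:2]C`, which bears O2 and C7. The methoxy oxygen O2 leaves the imidate carbon, so C7-O2 breaks. The bond O2-C9 forms, and the bond C7-O4 forms as well. No hydrogen changes its place. The reacting atoms C7, O2, C9 and O4 make up a ring of four atoms at the transition state.

The forecaster reasoned that such a ring would give poor orbital alignment, and it reasoned that the two attacks could not both be served by one geometry. It thought the amino group on C9 would dull that carbon toward O2. The barrier was therefore expected in the range that the forecaster judged usual for uncatalysed four-centre exchanges. The forecaster argued that a carbonyl double bond would be traded for two single bonds with scant compensation, and it expected the step to cost energy overall. From that it inferred that the transition state should lie late, with the new bonds developed and the old one stretched. Of the two new bonds, the one to C9 was expected to be the shorter at the saddle point.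

What has to be known before any of this can be weighed? The geometry of the saddle point comes before everything else. How far apart are O2 and C9 there? The optimised structure has O2-C9 measuring 1.92 Å at the transition state, on its way to O2-C9 measuring 1.39 Å at the product end of the path. The blind forecast of 1.75 Å for O2-C9 at the transition state was 0.17 Å too short. And the other new bond? The same structure shows C7-O4 measuring 1.78 Å. On that distance, the forecast of 1.85 Å for C7-O4 was 0.07 Å too long, which counts as a hit. The guess that O2-C9 would be the shorter new bond at the saddle point does not hold: it is the longer. The old bond sets out with C7-O2 measuring 1.38 Å at the reactant end of the path and is found with C7-O2 measuring 1.84 Å at the transition state.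

Lengths alone do not say how much bonding is present, and a second measure is needed. A word on terms: by bond order is meant the Wiberg bond order in the IAO basis, by charge the IAO charge, at B3LYP-D3(BJ)/def2-SVP. In the calculation, O2-C9 has made 35% of its change in bond order at the transition state, and C7-O4 has made 45% of its change in bond order. For the bond that is given up, C7-O2 has made 58% of its change in bond order. Over the set, the three forming and breaking bonds have made 46% of their change in bond order on average. Where on the path does the saddle point then stand? The blind forecast that the transition state would be late does not hold: the transition state is central. As to the course of the path, the path runs in one stage, and along the path C7-O2 changes before O2-C9.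

Does charge pass between the two molecules on the way up? By the computed charges, partner A has given up 0.11 e of charge at the transition state.

What remains is the height of the climb, and a height needs a convention: unless something else is named, an energy here is an electronic energy at M06-2X/def2-TZVP on geometries from B3LYP-D3(BJ)/def2-SVP in the gas phase, and a barrier is counted from the separated molecules. How much does the answer depend on the functional? One alternative gives a 51.5 kcal/mol barrier in electronic energy above the separated molecules at B3LYP-D3(BJ)/def2-SVP in the gas phase. Another gives a 56.4 kcal/mol barrier in electronic energy above the separated molecules at ωB97M-V/def2-TZVP//B3LYP-D3(BJ)/def2-SVP in the gas phase. The reference level yields a 58.5 kcal/mol barrier in electronic energy above the separated molecules at M06-2X/def2-TZVP//B3LYP-D3(BJ)/def2-SVP in the gas phase. Against that figure, the blind forecast of 45.0 kcal/mol for the barrier in electronic energy above the separated molecules at M06-2X/def2-TZVP//B3LYP-D3(BJ)/def2-SVP in the gas phase was 13.5 kcal/mol too low.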